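How close can somebody come to this transition state from the drawing alone?

Start with what the forecaster could see, and what not. It saw the structures, the bonds that change, the level, the medium and the question asked, and it saw no number of the calculation. The drawing is this: `c1csc(/[CH:3]=[CH:9]/[CH:2]=[CH2:8])c1.FC[CH:1]=[O:6]>>FC[C@@H:1]1[CH2:8][CH:2]=[CH:9][C@@H:3](c2cccs2)[O:6]1`. The step drawn here, read from left to right, is a hetero-Diels-Alder reaction of a diene with a heterodienophile. Partner A is `[CH2:8]=[CH:2]/[CH:9]=[CH:3]/c1cccs1`, which bears C2, C3, C8 and C9, and partner B is `[O:6]=[CH:1]CF`, which bears C1 and O6.

Read the drawing slowly. The chain of partner A runs C3, C9, C2, C8, with the thienyl ring on C3 and a methylene end at C8. Partner B has a double bond from C1 to O6, and C1 also carries the fluoromethyl group. C8-C1 forms and C3-O6 forms, so a six-membered ring closes around O6. In that ring O6 stands between C1 and C3, and each of these two carbons keeps its substituent. C2-C9 rises to a double bond, while C8-C2, C9-C3 and C1-O6 each drop to a single bond.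

Now the reasoning from the structures. The forecaster reasoned that the thienyl ring would raise the filled frontier orbital of partner A and put its largest coefficient on the remote end, C8. The fluoromethyl group should lower the empty orbital of the carbonyl and make C1 the most electrophilic centre. The forecaster concluded that C8-C1 should be well advanced at the transition state and that C3-O6 should stay appreciably longer. A positive charge building on C3 would be stabilised by the thienyl ring, and the oxygen would close the ring only once the carbon-carbon bond was largely committed. The forecaster judged that the carbonyl and the diene would stay closer to their starting shapes than to the ring, and that the transition state would be early. The forecaster argued that the match between the two partners would ease the climb to that point.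

So let us go to the saddle point itself. The optimised structure has a single imaginary frequency of 502i cm-1, and the path has a single stage.

Take the carbon-carbon bond of the new ring. In the calculation the transition state has C8-C1 measuring 1.91 Å at the transition state. The forecast of 2.05 Å for C8-C1 proved 0.14 Å too long, which counts as a hit. The finished ring has C8-C1 measuring 1.53 Å at the product end of the path.

Turn now to the carbon-oxygen bond of the new ring. The transition state shows C3-O6 measuring 2.25 Å at the transition state. The forecast of 2.50 Å for C3-O6 proved 0.25 Å too long. The finished ring has C3-O6 measuring 1.43 Å at the product end of the path.

How far has each bond come? By bond order is meant the Wiberg bond order in the IAO basis, at B3LYP-D3(BJ)/def2-SVP. The two new bonds show a C8-C1 bond order of 0.53 at the transition state and a C3-O6 bond order of 0.23. The chain of partner A shows a C2-C9 bond order of 1.45, a C8-C2 bond order of 1.35 and a C9-C3 bond order of 1.42. The carbonyl of partner B shows a C1-O6 bond order of 1.42.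

Measured as progress, C8-C1 has covered 53% of the way to its product bond order, and C3-O6 has covered 24% of the way to its product bond order. C8-C1 is further along than C3-O6 at the transition state, with a synchronicity of 0.63 at the transition state. Of the stretching of the two forming bonds in the imaginary mode, C8-C1 makes up 87%. On average the two forming bonds stand at 39% of their change in bond order at the transition state. The blind forecast that the transition state would be early holds: the transition state is early.

Now the energy. Energies are given in electronic energy at ωB97M-V/def2-TZVP//B3LYP-D3(BJ)/def2-SVP in the gas phase and a barrier is counted from the separated molecules, unless something else is named. The transition state computed for this step is the exo one. Across the whole step the calculation has a reaction energy that comes to -26.9 kcal/mol in electronic energy between the separate, relaxed molecules of the two sides at ωB97M-V/def2-TZVP//B3LYP-D3(BJ)/def2-SVP in the gas phase.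

What does the climb consist of? Both molecules pay for reaching the saddle point, and the electronic distortion energy of partner A at B3LYP-D3(BJ)/def2-SVP in the gas phase, 22.2 kcal/mol, is larger than that of partner B, 17.2 kcal/mol. On the frontier orbitals, the gap from the HOMO of partner B to the LUMO of partner A at B3LYP-D3(BJ)/def2-SVP, 5.7 eV, is larger than the gap from the HOMO of partner A to the LUMO of partner B at B3LYP-D3(BJ)/def2-SVP, 4.3 eV. The 22.2 kcal/mol of electronic energy to distort partner A, the 17.2 kcal/mol of electronic energy to distort partner B and the electronic interaction energy of -23.4 kcal/mol between them add up to the barrier of 16.0 kcal/mol in electronic energy above the separated molecules at B3LYP-D3(BJ)/def2-SVP in the gas phase.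

For the step as a whole the calculation then has a barrier of 21.4 kcal/mol in electronic energy above the separated molecules at ωB97M-V/def2-TZVP//B3LYP-D3(BJ)/def2-SVP in the gas phase. The blind forecast of 22.0 kcal/mol for the barrier in electronic energy above the separated molecules at ωB97M-V/def2-TZVP//B3LYP-D3(BJ)/def2-SVP in the gas phase proved 0.6 kcal/mol too high, which counts as a hit.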